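The path begins at the reactant end, where every bond still stands as drawn in `CN1C(=O)C(=O)C(C=O)=C1C(F)(F)F`, and the step as a whole reads `C[N:8]1[C:2](=[O:6])[C:7](=[O:4])[C:1](C=O)=[C:5]1C(F)(F)F>>C/[N:8]=[C:5](\C(F)(F)F)[C:1](C=O)=[C:7]=[O:4].[C-:2]#[O+:6]`. As drawn, from left to right, this step is a loss of carbon monoxide from a pyrrole-2,3-dione to an imidoylketene.

The reactant is one molecule built on a five-membered ring, whose atoms, taken in order around it, are N8, C2, C7, C1 and C5. N8 carries a methyl group and is bonded within the ring to C2 and to C5. C2 is a carbonyl carbon, doubly bonded to O6. Its ring neighbour C7 is a second carbonyl carbon, doubly bonded to O4, so the two carbonyl groups stand side by side and C2-C7 is the single bond that joins them. C1 bears a formyl group and is doubly bonded to C5. C5 bears a trifluoromethyl group and closes the ring through its bond to N8.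

Two bonds break in this step, N8-C2 and C2-C7, and both end at the same carbon. Between atoms that are apart in the reactant, no bond forms. With both bonds broken, C2 leaves the ring with O6 as the small product `[C-:2]#[O+:6]`. C2-O6, a double bond in the reactant, is drawn there as a triple bond, with a formal negative charge on C2 and a formal positive charge on O6.

The remaining atoms make up the open-chain product `C/[N:8]=[C:5](/[C:1](=[C:7]=[O:4])C=O)C(F)(F)F`. In the drawing of this molecule, N8-C5 rises to a double bond, C1-C5 drops to a single bond, and C7-C1 rises to a double bond. C7 still bears O4, and these two atoms with C1 form the ketene end of the chain. N8 and C5 form the imine end.

The groups at the reacting atoms stay where they are drawn. The methyl group remains on N8, the atom at one broken bond, and the trifluoromethyl group remains on C5, next to N8. C7, the atom at the other broken bond, has the formyl-bearing C1 next to it.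

At B3LYP-D3(BJ)/def2-SVP in the gas phase: electronic energies, counted from the minimum at the reactant end of the path; a bond's progress is the share made of its change in Wiberg bond order between the path's two ends. The step has a barrier of 42.6 kcal/mol and a reaction energy of +33.2 kcal/mol. The saddle point in numbers: N8-C2 2.15 Å (bond order 0.27) and C2-C7 2.18 Å (bond order 0.29). 72%: so far, on the mean, the two breaking bonds have come at the saddle point; over 227 steps of the class, computed alike, the median is 74%, and the middle eight tenths run from 71% to 77%: this step lies at the lower edge of that span, within a point of its end. Cut in two at their median reaction energy, +38.0 kcal/mol, these steps part so: the less uphill half has its saddle points at a median of 73%, the other half at 76%: in this class the bonds have come less far at the saddle points of the less uphill steps; this step is of the less uphill half. Three classes, computed alike and ordered by their median reaction energies, each with that median and, behind it, the median of how far the bonds have come at its saddle points: 63 steps of the kind a 1,3-dipolar cycloaddition of a nitrile imine to a nitrile: -79.2 kcal/mol, 17%; 237 steps of the kind a four-electron ring opening of a 2H-oxete: -27.4 kcal/mol, 49%; this step's own class, 227 steps: +38.0 kcal/mol, 74%. A next step of this step's class has 3 points to allow for around the class's median: eight of ten or more of its steps keep within that; less far the less uphill that next step is. With the geometries unchanged, a better level, ωB97M-V/def2-TZVP, gives this step a reaction energy of +22.6 kcal/mol. At ωB97M-V/def2-TZVP the median reaction energy for this step's class would be about +29 kcal/mol in place of +38.0 kcal/mol.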